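`COC(=O)[C:1]1=[CH:2][C@H:4]2C[C@@H](c3ncco3)[C@@H:6]1[O:3][C:8]2=O`

Start with the groups around the reacting atoms. C1 carries the methyl ester and is double-bonded to C2. C2 is joined to C4, a bridgehead carbon that holds C8, the lactone carbonyl carbon. The other bridgehead, C6, is bonded to C1 and holds O3, the ring oxygen of the lactone, and O3 is joined to C8. On the carbon next to C6 hangs an oxazole ring, and a methylene group links that carbon to C4. C4 and C6 are the two ring atoms that hold the bridge, and between them on one side lie C2 and C1. The skeleton is a six-membered carbon ring spanned by a two-atom lactone bridge.

The reaction as drawn is `COC(=O)[C:1]1=[CH:2][C@H:4]2C[C@@H](c3ncco3)[C@@H:6]1[O:3][C:8]2=O>>COC(=O)[C:1]1=[CH:6][C@H](c2ncco2)C[CH:4]=[CH:2]1.O=[C:8]=[O:3]`. The step drawn here, read from left to right, is a retro-Diels-Alder loss of carbon dioxide from the bicyclic adduct of a 2-pyrone and an alkene.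

C4-C8 breaks and C6-O3 breaks, and C8 and O3 leave as carbon dioxide along with the carbonyl oxygen on C8. In the departing fragment, O3-C8 rises to a double bond. On the ring that remains, C4-C2 rises to a double bond, C1-C6 rises to a double bond, and C2-C1 drops to a single bond. The ester stays on C1 and the oxazole stays on its carbon. What I want from the calculation is plain: how the two breaks share out the path, and what the loss of the bridge costs.

Energies are given in electronic energy at B3LYP-D3(BJ)/def2-SVP in the gas phase, unless something else is named, and a barrier is counted from the minimum at the reactant end of the path. Also, the charges are IAO charges and the bond orders are of Wiberg's kind, in the IAO basis.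

Watch C4-C8 and C6-O3 on the climb: 50% into the stretch of the path in which the bonds change, the electronic energy at B3LYP-D3(BJ)/def2-SVP in the gas phase stands at 34.4 kcal/mol above the minimum at the reactant end of the path; C4-C8 is 1.82 Å long (bond order 0.57), C6-O3 is 2.13 Å long (0.30). Where does the transition state lie? The transition state comes at 52% of the stretch of the path in which the bonds change. How high is the climb to it? The calculation gives a barrier in electronic energy above the minimum at the reactant end of the path at B3LYP-D3(BJ)/def2-SVP in the gas phase that comes to 34.4 kcal/mol. Beside that stands a barrier in electronic energy above the minimum at the reactant end of the path at ωB97M-V/def2-TZVP//B3LYP-D3(BJ)/def2-SVP in the gas phase that comes to 40.7 kcal/mol.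

Do C4-C8 and C6-O3 change together, or one after the other? Along the path C6-O3 changes before C4-C8. At what point of the stretch does each bond reach the middle of its change? C6-O3 reaches half of its change at 40% of the stretch of the path in which the bonds change, and C4-C8 reaches half of its change at 57% of that stretch. How far have the two bonds got at the transition state? The two breaking bonds have made 55% of their change in bond order at the transition state, on average: by that measure (under 40% early, over 60% late) it is central; where it lies on the way, in per cent of the stretch, is another measure.

On the other side of the pass, C4-C8 and C6-O3 are the bonds to read again: 77% into the stretch of the path in which the bonds change, the electronic energy at B3LYP-D3(BJ)/def2-SVP in the gas phase stands at 25.4 kcal/mol above the minimum at the reactant end of the path; C4-C8 is 2.15 Å long (bond order 0.21), C6-O3 is 2.31 Å long (0.08). The point at 77% of that stretch is not the path's end: its energy stands 30.5 kcal/mol above the minimum at the product end of the path. Overall the calculation finds a -5.1 kcal/mol reaction energy in electronic energy between the minima at the two ends of the path at B3LYP-D3(BJ)/def2-SVP in the gas phase.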